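`[Ru:2]<-1(<-[C]2N(CCN2c2c(cc(C)cc2C)C)c2c(C)cc(cc2C)C)([Cl:4])([Cl:5])(<-[CH2:6]=[CH:3]1[C@](C)(C/C=C/C(C)(C)O)O)=[CH:1]c1ccc(F)cc1`

The organic partner is a terminal alkene, C6-C3, held side-on on Ru2; C3 carries a tertiary alcohol carbon whose side chain ends in a second tertiary alcohol. Ru2 also bears C1, the carbon of a para-fluorobenzylidene group, joined to the metal by a double bond. The step, from this alkene carbene complex to a ruthenacyclobutane, is `[Ru:2]<-1(<-[C]2N(CCN2c2c(cc(C)cc2C)C)c2c(C)cc(cc2C)C)([Cl:4])([Cl:5])(<-[CH2:6]=[CH:3]1[C@](C)(C/C=C/C(C)(C)O)O)=[CH:1]c1ccc(F)cc1>>[Ru:2]1([C@@H:1]([CH2:6][C@H:3]1[C@@](C)(O)C/C=C/C(O)(C)C)c1ccc(cc1)F)(<-[C]1N(CCN1c1c(C)cc(cc1C)C)c1c(cc(cc1C)C)C)([Cl:4])[Cl:5]`. What happens here is a cycloaddition of a bound alkene to a ruthenium-carbon double bond. At the start Ru2 carries a dimesityl imidazolidinylidene carbene and two chloride ligands. As drawn, C1-C6 forms; the side-on hold of the alkene gives way to a bond from C3 to Ru2. The ring drawn at the end has Ru2, C1, C6 and C3 as its members, with the para-fluorophenyl group on C1 and the alcohol-bearing side chain on C3. The inner alkene of that side chain and both alcohol groups stand unchanged at either end of the step. The neural network potential OrbMol v2 gave energies and structures; OrbMol v2 was fitted to ωB97M-V/def2-TZVPD, and a small network taught at that level on similar steps corrected geometries and energies alike. How far along is the new bond at the top, and how does the ring take shape around it? C1-C6 is 1.97 Å at the top and 1.60 Å at the finish. At the top C3-C6 stands at 1.42 Å; it is 1.36 Å at the outset and 1.54 Å at the finish. Ru2-C3 runs from 2.16 Å at the top to 2.01 Å at the finish. What becomes of the bond Ru2-C1 as C1 takes up C6, and how does the ring angle at the metal respond? At the top Ru2-C1 reads 1.87 Å; it is 1.83 Å at the outset and 1.95 Å at the finish. The angle C1-Ru2-C3 is 104° at the outset, 92° at the top and 85° at the finish. Does C6 stay apart from the metal once the ring is complete? The drawing omits it, but at the end C6 is in contact with Ru2. Ru2-C6 runs from 2.25 Å at the top to 2.20 Å at the finish. Do the chlorides move on the metal as the ring forms? The angle Cl5-Ru2-Cl4 reads 167° at the top, against 164° at the outset and 169° at the finish. Which spin state carries the path? The complex was computed as a singlet at all three points. How much energy does the step take, and where does it finish? The measure is gas-phase electronic energy, from the first minimum. The path crosses a 1.8 kcal/mol barrier. The path was traced from one starting conformer. The end minus the start is 0.3 kcal/mol, too little to call one the lower. One barrier of the step, forward or back, lies near the method's error. The electronic energies hold no zero-point energy.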